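In `C[C:6](N/[C:2](C)=[C:1](\C)O)=[O:8]>>C[C:6]12N[C:2]1(C)[C:1](C)(O)[O:8]2`, a methyl group sits on each of the three reacting carbons, C6, C2 and C1. In this step, as in every member of its class, a carbon-carbon bond forms, a carbon-oxygen bond forms, a carbon-carbon double bond becomes a single bond and a carbon-oxygen double bond becomes a single bond; the members are steps that start from one molecule, all from a public data set and recomputed here. For the class it counts which bonds change and which of them share an atom, nothing else in the molecule; no member has more than 9 non-hydrogen atoms. The reactant is an amide and an enol in one molecule. Its nitrogen, which bears one hydrogen, carries the acetyl group, with C6 as the carbonyl carbon and O8 as the carbonyl oxygen, and it also carries the enol carbon C2, which is double-bonded to C1. The hydroxyl group stands on C1. The new bond C6-C2 joins two carbons that the reactant links through the nitrogen alone. The new bond C1-O8 joins the carbonyl oxygen to the carbon bearing the hydroxyl group. C1-C2 drops to a single bond, and C6-O8 drops to a single bond. The product `C[C:1]1(O)[O:8][C:6]2(C)N[C:2]12C` is bicyclic: a three-membered ring of C6, the nitrogen and C2 shares the C6-C2 bond with a four-membered ring of C6, C2, C1 and O8. C1, C2 and C6 each bear four single bonds, and O8 stands between C1 and C6 as a ring oxygen. On geometries from B3LYP-D3(BJ)/def2-SVP throughout: electronic energies in the gas phase, with barriers from the minimum at the reactant end of the path. -3.6 kcal/mol: by so much this step's barrier moves from B3LYP-D3(BJ)/def2-SVP, 76.6 kcal/mol, to ωB97M-V/def2-TZVP, 73.0 kcal/mol. For that change the class's median is -2.7 kcal/mol over 118 steps computed alike; eight of ten lie between -4.7 kcal/mol and -1.2 kcal/mol; this step lies inside that span. Take the barrier at B3LYP-D3(BJ)/def2-SVP of a next step computed alike and add the median of its class; the barrier at ωB97M-V/def2-TZVP should lie within 2.0 kcal/mol of that: it held in eight of ten or more of these steps. 3.6 kcal/mol is this step's miss with nothing added, 0.9 kcal/mol its miss with the median added (76.6 kcal/mol gives 73.9 kcal/mol, against 73.0 kcal/mol at ωB97M-V/def2-TZVP); the second is within the allowance. This step belongs to the 118 steps counted.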